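Question: for the ring closure `C[C:3](=[C:6]=O)/[N:9]=[C:4](\C)N>>C[C:3]1=[N:9][C:4](C)(N)[C:6]1=O`, what would a reader of the structures alone forecast for the barrier, for the length of the forming bond and for the position of the transition state, and what does the calculation give?

The forecaster thought at once of a four-electron electrocyclic closure, in which the ends of an open conjugated chain would twist toward one another. The drawn structures show the chain. In the reactant `C[C:3](=[C:6]=O)/[N:9]=[C:4](\C)N` the ketene carbon C6 is joined to C3, C3 to N9, and N9 to C4, which bears a methyl group and an amino group. In the product `C[C:3]1=[N:9][C:4](C)(N)[C:6]1=O` these four atoms make up a four-membered ring with a ring ketone at C6. C4-C6 forms. C3-C6 drops to a single bond, C3-N9 rises to a double bond, and C4-N9 drops to a single bond.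

The forecaster reasoned that C6 would be the electrophilic end of the chain and, mistakenly, that the amino and methyl groups would make C4 the electron-rich end (C4 is an electron-poor amidine carbon, and the amino group enriches N9 instead). It reasoned that this supposed polarisation should ease the approach of the two ends. The forecaster argued that the small ring and the loss of the cumulated ketene should cost energy (mistakenly for the ketene, whose conversion to a ketone normally releases energy), so that the step would be close to thermoneutral or somewhat unfavourable. The forecaster concluded that these opposing effects should set the height of the barrier. For the forming bond the forecaster pictured a saddle point at which the twisting would be largely done while the new sigma bond would still be weak. The forecaster inferred that a step without a strong driving force should place its transition state in the middle of the path.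

Now the calculation, geometry before energy. The reacting atoms form a ring of four atoms at the saddle point, which has a single imaginary frequency of 590i cm-1. There the calculation gives C4-C6 measuring 2.16 Å at the transition state, and it gives C4-C6 measuring 1.57 Å at the product end of the path. For what comes next, bond orders are Wiberg bond orders in the IAO basis and charges are IAO charges, at B3LYP-D3(BJ)/def2-SVP. At the saddle point the calculation finds a bond order of 0.35 for C4-C6 at the transition state, and C4-C6 has covered 37% of the way to its product bond order. The other three ring bonds show a bond order of 1.22 for C3-C6, a bond order of 1.49 for C3-N9 and a bond order of 1.23 for C4-N9. As for the course of these changes, along the path the bonds change in one stage. The charges on the two ends of the chain can be looked at as well. On the ketene carbon the calculation gives a charge of 0.35 e on C6 at the reactant end of the path and a charge of 0.23 e on C6 at the transition state. On the amino-bearing carbon it gives a charge of 0.26 e on C4 at the reactant end of the path and a charge of 0.20 e on C4 at the transition state.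

The remaining question is how high the saddle point lies. On conventions, energies are given in electronic energy at ωB97M-V/def2-TZVP//B3LYP-D3(BJ)/def2-SVP in the gas phase, unless something else is named, and a barrier is counted from the minimum at the reactant end of the path. The calculation gives a 31.7 kcal/mol barrier in electronic energy above the minimum at the reactant end of the path at ωB97M-V/def2-TZVP//B3LYP-D3(BJ)/def2-SVP in the gas phase. Across the three methods, the same saddle point gives a barrier in electronic energy above the minimum at the reactant end of the path in the gas phase of 30.6 kcal/mol at B3LYP-D3(BJ)/def2-SVP, 34.6 kcal/mol at M06-2X/def2-TZVP and 31.7 kcal/mol at ωB97M-V/def2-TZVP. The balance between the two minima comes out as a reaction energy of 0.5 kcal/mol in electronic energy between the minima at the two ends of the path at ωB97M-V/def2-TZVP//B3LYP-D3(BJ)/def2-SVP in the gas phase.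

The verdicts go item by item. On the forming bond: the blind forecast of 2.10 Å for C4-C6 at the transition state came out 0.06 Å too short, which counts as a hit. On the height of the saddle point: the blind forecast of 28.0 kcal/mol for the barrier in electronic energy above the minimum at the reactant end of the path at ωB97M-V/def2-TZVP//B3LYP-D3(BJ)/def2-SVP in the gas phase came out 3.7 kcal/mol too low. On its place along the path: the blind forecast that the transition state would be central does not hold: the saddle point is early.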